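In the drawing `CC(=O)[CH:7]=[N+:5]=[N-:9].CC(C)C[C:3]#[CH:1]>>CC(=O)[C@@H:7]1[N:5]=[N:9][CH:1]=[C:3]1CC(C)C`, an acetyl group sits on the diazo carbon C7, which also carries one hydrogen and is joined through N5 to the terminal nitrogen N9. On the alkyne, C3 bears an isobutyl group and C1 bears a hydrogen. C7-C3 and N9-C1 are the new bonds, and they close a ring of five atoms.

The step drawn here, read from left to right, is a 1,3-dipolar cycloaddition of a diazo compound to an alkyne.

The forecaster reasoned that the acetyl group would pull electron density out of the dipole and make it a poorer partner for an alkyne bearing only an alkyl substituent. The forecaster judged that the alkyne was unactivated, so the barrier should be clearly raised. The forecaster expected the isobutyl group on C3 to hinder the forming C7-C3 bond, and it thought this orientation the electronically less natural one. The forecaster argued that trading two pi bonds for two sigma bonds and a conjugated ring would make the step strongly exothermic. The saturated ring carbon and the adjacent acetyl and isobutyl groups were expected to temper that release.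

The next question is how high the saddle point stands. Energies are given in electronic energy at ωB97M-V/def2-TZVP//B3LYP-D3(BJ)/def2-SVP in the gas phase and a barrier is counted from the separated molecules, unless something else is named. The calculation places the saddle point at an 18.7 kcal/mol barrier above the separated molecules, in electronic energy at ωB97M-V/def2-TZVP//B3LYP-D3(BJ)/def2-SVP in the gas phase. The blind forecast of 22.0 kcal/mol for the barrier in electronic energy above the separated molecules at ωB97M-V/def2-TZVP//B3LYP-D3(BJ)/def2-SVP in the gas phase turned out 3.3 kcal/mol too high.

This is one number among several for the same structure. With the zero-point term included, the saddle point stands at a 20.0 kcal/mol barrier above the separated molecules, in electronic energy with zero-point energy at ωB97M-V/def2-TZVP//B3LYP-D3(BJ)/def2-SVP in the gas phase. Enthalpy brings a 19.4 kcal/mol barrier above the separated molecules, in enthalpy at ωB97M-V/def2-TZVP//B3LYP-D3(BJ)/def2-SVP in the gas phase. Passing to free energy yields a 33.0 kcal/mol barrier above the separated molecules, in free energy (harmonic, 1 atm) at ωB97M-V/def2-TZVP//B3LYP-D3(BJ)/def2-SVP in the gas phase. The treatment of the low modes brings a 33.7 kcal/mol barrier above the separated molecules, in free energy (low modes after Grimme, 1 atm) at ωB97M-V/def2-TZVP//B3LYP-D3(BJ)/def2-SVP in the gas phase.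

The standard state of a free energy for dissolved molecules is the reference concentration at which each species is counted, conventionally a fixed number of moles per litre. On that state the harmonic treatment brings a 31.1 kcal/mol barrier above the separated molecules, in free energy (harmonic, 1 M) at ωB97M-V/def2-TZVP//B3LYP-D3(BJ)/def2-SVP in the gas phase. The low-mode treatment on the same state brings a 31.8 kcal/mol barrier above the separated molecules, in free energy (low modes after Grimme, 1 M) at ωB97M-V/def2-TZVP//B3LYP-D3(BJ)/def2-SVP in the gas phase.

The step leads on to its product. The path has a -42.4 kcal/mol reaction energy between the minima at the two ends of the path, in electronic energy at ωB97M-V/def2-TZVP//B3LYP-D3(BJ)/def2-SVP in the gas phase. The geometry level shows a -38.8 kcal/mol reaction energy between the minima at the two ends of the path, in electronic energy at B3LYP-D3(BJ)/def2-SVP in the gas phase. The step also has a -49.6 kcal/mol reaction energy between the separate, relaxed molecules of the two sides, in electronic energy at ωB97M-V/def2-TZVP//B3LYP-D3(BJ)/def2-SVP in the gas phase. The blind forecast of -45.0 kcal/mol for the reaction energy in electronic energy between the separate, relaxed molecules of the two sides at ωB97M-V/def2-TZVP//B3LYP-D3(BJ)/def2-SVP in the gas phase turned out 4.6 kcal/mol too high.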